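Question: for the rearrangement `[n:4]1[o:7][cH:3][cH:9][c:1]1[CH3:6]>>[N:4](=[C:1]=[CH:9][CH:3]=[O:7])[CH3:6]`, follow the path from reactant to product and say where the transition state lies, in which order the bonds change and how high the barrier is.

At the reactant end stands `[n:4]1[o:7][cH:3][cH:9][c:1]1[CH3:6]`, a five-membered ring. Going round it, N4 is bonded to O7, O7 to C3, C3 to C9, C9 to C1, and C1 back to N4. The methyl carbon C6 hangs on C1, next to the ring nitrogen. The product `[N:4](=[C:1]=[CH:9][CH:3]=[O:7])[CH3:6]` is an open chain. In it C6 sits on N4, and the chain runs from N4 through C1, C9 and C3 to O7, which ends it as an aldehyde oxygen.

Comparing the two drawings gives the list of events. N4-O7 breaks, and this opens the ring. C6-C1 breaks and C6-N4 forms, so the methyl group moves from carbon to the neighbouring nitrogen. The remaining bonds of the chain adjust their order around these three events.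

Three things are open. Does the ring open while the methyl group migrates, or are these separate in time? Where along these changes does the transition state come? How high is the climb?

Two conventions are needed for the answer. For the energies, the level is B3LYP-D3(BJ)/def2-SVP in the gas phase and the energies are given in electronic energy, unless something else is named; a barrier is counted from the minimum at the reactant end of the path. For the bonds, by bond order is meant the Wiberg bond order in the IAO basis.

Look now at the three bonds near the start of the stretch, and above all at the nitrogen-oxygen distance in the ring. In the calculation, 1% into the stretch of the path in which the bonds change, the electronic energy at B3LYP-D3(BJ)/def2-SVP in the gas phase stands at 10.5 kcal/mol above the minimum at the reactant end of the path; C6-N4 is 2.48 Å long (bond order 0.01), C6-C1 is 1.52 Å long (1.01), N4-O7 is 1.63 Å long (0.92).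

The next thing to look at is the methyl carbon: how it stands between its old partner and its new one, and what is left of the ring bond at that place. Further on, 49% into that stretch the energy stands at 58.9 kcal/mol; C6-N4 is 2.03 Å long (bond order 0.27), C6-C1 is 1.60 Å long (0.77), N4-O7 is 2.81 Å long (0.20).

What is the order of ring opening and migration? On the opening of the ring against the new bond, along the path N4-O7 changes before C6-N4. On the opening against the old bond of the methyl group, along the path C6-C1 lags behind N4-O7. And what of the two bonds of the migrating carbon itself? Here along the path C6-N4 and C6-C1 change together.

Is there a pause between the events? The computed profile shows that along the path the bonds change in one stage.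

Where is the top? By the computed path, the transition state comes at 59% of the stretch of the path in which the bonds change.

How high is it? The path itself has a barrier in electronic energy above the minimum at the reactant end of the path at B3LYP-D3(BJ)/def2-SVP in the gas phase that comes to 60.2 kcal/mol. A single-point energy on the same geometries yields a barrier in electronic energy above the minimum at the reactant end of the path at ωB97M-V/def2-TZVP//B3LYP-D3(BJ)/def2-SVP in the gas phase that comes to 59.6 kcal/mol.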